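Across `C[C:2]#[N+:6][CH-:1][C:4](C1OCCO1)=[C:9](C)[CH3:7]>>C/[CH:2]=[N:6]/[CH:1]=[C:4](/C1OCCO1)[C:9](C)=[CH2:7]`, H7-C2 has to be made and H7-C7 has to be broken. The step drawn here, read from left to right, is a [1,6] shift of hydrogen from a methyl group, cis to the dipole on the far carbon of the vinyl group, to the nitrile carbon of a C-vinyl nitrile ylide, giving a 2-azatriene. C7 belongs to a methyl group on C9, and C2 stands at the other end of the chain that runs from C9 through C4, C1 and N6. H7 thus passes between the two ends of that chain. The drawn product carries its double bonds in new positions: C7-C9 rises to a double bond, C4-C1 rises to a double bond, C2-N6 drops from a triple to a double bond, and C9-C4 drops to a single bond. The five-membered ring with its two oxygen atoms on C4 is drawn alike on both sides.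

The saddle point and the minima on both sides were optimised at B3LYP-D3(BJ)/def2-SVP, and every other level named below is a single point on those structures. How high does the saddle point of this hydrogen transfer lie above the reactant? How much does that figure differ from level to level, and what is the reaction energy of the step? In what follows, energies are given in electronic energy at B3LYP-D3(BJ)/def2-SVP in the gas phase and a barrier is counted from the reactant at its lowest located minimum, unless something else is named.

The shifts come ahead of the barriers themselves. Begin with the level that keeps the name of the geometry's own functional and changes the basis set: going from B3LYP-D3(BJ)/def2-SVP to B3LYP-D3(BJ)/6-31G(d)//B3LYP-D3(BJ)/def2-SVP, in electronic energy in the gas phase, moves the barrier, counted from the reactant at its lowest located minimum, by 0.0 kcal/mol: the two values count as about the same. Now a second functional, with that same basis set: going from B3LYP-D3(BJ)/def2-SVP to M06-2X/6-31G(d)//B3LYP-D3(BJ)/def2-SVP, in electronic energy in the gas phase, raises the barrier, counted from the reactant at its lowest located minimum, by 2.3 kcal/mol. One further basis set under that functional has a shift of its own: going from B3LYP-D3(BJ)/def2-SVP to M06-2X/6-311+G(d,p)//B3LYP-D3(BJ)/def2-SVP, in electronic energy in the gas phase, raises the barrier, counted from the reactant at its lowest located minimum, by 3.7 kcal/mol. Two functionals remain, each with a single basis set. For the first of them, going from B3LYP-D3(BJ)/def2-SVP to PBE0-D3(BJ)/def2-TZVP//B3LYP-D3(BJ)/def2-SVP, in electronic energy in the gas phase, moves the barrier, counted from the reactant at its lowest located minimum, by 0.1 kcal/mol: the two values count as about the same. For the other, going from B3LYP-D3(BJ)/def2-SVP to ωB97M-V/def2-TZVP//B3LYP-D3(BJ)/def2-SVP, in electronic energy in the gas phase, raises the barrier, counted from the reactant at its lowest located minimum, by 4.0 kcal/mol.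

Now the barriers themselves, in the same order of levels, beginning with the geometry's own. For the hydrogen transfer the calculation gives a barrier that comes to 9.6 kcal/mol above the reactant at its lowest located minimum, in electronic energy at B3LYP-D3(BJ)/def2-SVP in the gas phase. The next level yields a barrier that comes to 9.6 kcal/mol above the reactant at its lowest located minimum, in electronic energy at B3LYP-D3(BJ)/6-31G(d)//B3LYP-D3(BJ)/def2-SVP in the gas phase. Then stands a barrier that comes to 11.9 kcal/mol above the reactant at its lowest located minimum, in electronic energy at M06-2X/6-31G(d)//B3LYP-D3(BJ)/def2-SVP in the gas phase. The saddle point next has a barrier that comes to 13.3 kcal/mol above the reactant at its lowest located minimum, in electronic energy at M06-2X/6-311+G(d,p)//B3LYP-D3(BJ)/def2-SVP in the gas phase. After it comes a barrier that comes to 9.7 kcal/mol above the reactant at its lowest located minimum, in electronic energy at PBE0-D3(BJ)/def2-TZVP//B3LYP-D3(BJ)/def2-SVP in the gas phase. The final level of the series yields a barrier that comes to 13.6 kcal/mol above the reactant at its lowest located minimum, in electronic energy at ωB97M-V/def2-TZVP//B3LYP-D3(BJ)/def2-SVP in the gas phase.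

Now the reaction energies, in that order again. The geometry's own level yields a reaction energy of -23.4 kcal/mol between the reactant and the product, each at its lowest located minimum, in electronic energy at B3LYP-D3(BJ)/def2-SVP in the gas phase. The next entry is a reaction energy of -24.9 kcal/mol between the reactant and the product, each at its lowest located minimum, in electronic energy at B3LYP-D3(BJ)/6-31G(d)//B3LYP-D3(BJ)/def2-SVP in the gas phase. Then stands a reaction energy of -27.2 kcal/mol between the reactant and the product, each at its lowest located minimum, in electronic energy at M06-2X/6-31G(d)//B3LYP-D3(BJ)/def2-SVP in the gas phase. The step next has a reaction energy of -26.7 kcal/mol between the reactant and the product, each at its lowest located minimum, in electronic energy at M06-2X/6-311+G(d,p)//B3LYP-D3(BJ)/def2-SVP in the gas phase. After it comes a reaction energy of -23.8 kcal/mol between the reactant and the product, each at its lowest located minimum, in electronic energy at PBE0-D3(BJ)/def2-TZVP//B3LYP-D3(BJ)/def2-SVP in the gas phase. The series closes with a reaction energy of -27.4 kcal/mol between the reactant and the product, each at its lowest located minimum, in electronic energy at ωB97M-V/def2-TZVP//B3LYP-D3(BJ)/def2-SVP in the gas phase.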